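`C=C[C:5]#[N+:6][O-:3].CO/[CH:9]=[CH:1]/[N+](=O)[O-]>>C=C[C:5]1=[N:6][O:3][C@H:1]([N+](=O)[O-])[C@H:9]1OC`

`C=C[C:5]#[N+:6][O-:3].CC/[CH:9]=[CH:1]/[N+](=O)[O-]>>C=C[C:5]1=[N:6][O:3][C@@H:1]([N+](=O)[O-])[C@@H:9]1CC`

The two reactions drawn here belong to one class: read from left to right, each is a 1,3-dipolar cycloaddition of a nitrile oxide to an alkene.

Both reactions use one and the same nitrile oxide: a vinyl group stands on C5, C5 is triple-bonded to N6, and N6, with a formal positive charge, is bonded to O3, with a formal negative charge. Its partner in both reactions is a nitroalkene with a trans C9-C1 double bond, and C1 bears the nitro group and one hydrogen. Two new single bonds form in each reaction, C5-C9 and O3-C1. C5-N6 drops to a double bond and C9-C1 drops to a single bond. No atom pair is drawn as parting altogether, and the vinyl group and the nitro group keep their connections. The one group that is changed stands on C9, which also bears a hydrogen: the methoxy member has a methoxy group there, attached through its oxygen, and the ethyl member has an ethyl group, attached through its methylene carbon. This group therefore sits directly on a reacting atom, the one that gains the bond to C5. Each product is a dihydroisoxazole, a ring of five atoms in the sequence O3, N6, C5, C9, C1, with vinyl on C5, the changed group on C9 and nitro on C1.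

The geometries come from B3LYP-D3(BJ)/def2-SVP for both kinds of energy, the harmonic frequencies from the same level; two barriers that lie 1.0 kcal/mol or less apart count as too close to call; the barriers are given at B3LYP-D3(BJ)/def2-SVP, in the gas phase, all of them; a barrier means, for both members, the height above the separated molecules; the free energies are for 298.15 K, each molecule taken as an ideal gas at 1 atm; two freely moving molecules have become one body at the saddle point, which trades translation and rotation for vibration, and the free energy counts this trade where the electronic energy does not. In electronic energy the calculation gives 12.3 kcal/mol for the methoxy member and 9.5 kcal/mol for the ethyl member; between the two lies a gap of 2.8 kcal/mol, the ethyl member being the lower. The barriers in free energy are 26.0 kcal/mol for the methoxy member and 22.8 kcal/mol for the ethyl member; the gap is 3.2 kcal/mol, and the lower barrier is the ethyl member's. The methoxy member's barrier moves by +13.7 kcal/mol from electronic energy to free energy, the ethyl member's by +13.3 kcal/mol; the ethyl member's barrier less the methoxy member's makes a gap of -2.8 kcal/mol before the change and of -3.2 kcal/mol after, a move of 0.4 kcal/mol. For the 781 pairs counted in this class, which 884 reactions make up, a single barrier moves by a median of 13.0 kcal/mol, the gap of a pair by a median of 0.4 kcal/mol, signs left aside; eight of ten gaps stay within 0.8 kcal/mol; among the 445 pairs with a called gap in electronic energy the order is the same in free energy for 367, the other way round for none and too close to call for 78; this pair is among those counted. With a further pair of the class in view, the gap in free energy is estimated as the gap in electronic energy, plus or minus 0.8 kcal/mol in eight cases of ten; a single barrier is another matter: its median move, 13.0 kcal/mol, is at least twice the gap's, 0.4 kcal/mol; these numbers are on the change of the kind of energy alone, not on how true the harmonic treatment is. The gap of this pair moves by 0.4 kcal/mol, which lies within the 0.8 kcal/mol that covers eight cases of ten; the pair's order holds: the ethyl member has the lower barrier in electronic energy and in free energy.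

How often such an estimate holds was counted on some computed cases of the class; for further cases it may hold less often.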